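The bonds to be broken and made can be read off the reaction as drawn, `C[C:6]1=[CH:4][C@@H:1](C)[N:7]=[N:9][CH2:5]1>>C[C:6](/[CH:4]=[CH:1]/C)=[CH2:5].[N:7]#[N:9]`. The six-membered ring of the reactant holds C1, C4, C6, C5, N9 and N7, with one methyl group on C1 and another on C6. Two bonds break, C1-N7 and C5-N9, and the ring opens at both of them. The two nitrogen atoms leave as one molecule, `[N:7]#[N:9]`, and N9-N7 rises to a triple bond. In the carbon chain, C1-C4 rises to a double bond, C6-C5 rises to a double bond, and C4-C6 drops to a single bond, which leaves the diene `C=C(C)/C=C/C`. As drawn, from left to right, this step is a retro-Diels-Alder loss of dinitrogen from a 3,6-dihydropyridazine to a diene.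

How high is the saddle point of this step above the reactant? How far apart in energy do the two sides lie? And how far do these numbers differ from level to level? The saddle point and the minima on both sides were optimised at B3LYP-D3(BJ)/def2-SVP, and every other level taken up here is a single point on those structures. As a convention for all that comes, the level is B3LYP-D3(BJ)/def2-SVP in the gas phase and the energies are given in electronic energy, unless something else is named; a barrier is counted from the reactant at its lowest located minimum.

On its way out of the ring, the reactant has to pass a 9.8 kcal/mol barrier in electronic energy above the reactant at its lowest located minimum at B3LYP-D3(BJ)/def2-SVP in the gas phase. Between the two sides of the step lies a reaction energy in electronic energy between the separate, relaxed molecules of the two sides at B3LYP-D3(BJ)/def2-SVP in the gas phase that comes to -31.7 kcal/mol.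

The next level keeps the basis set and leaves out the dispersion term. The same saddle point now stands for a 9.8 kcal/mol barrier in electronic energy above the reactant at its lowest located minimum at B3LYP/def2-SVP//B3LYP-D3(BJ)/def2-SVP in the gas phase. As for the term itself, at B3LYP-D3(BJ)/def2-SVP, in electronic energy, the D3(BJ) dispersion term moves the barrier, counted from the reactant at its lowest located minimum, by 0.1 kcal/mol, which counts as about the same. The two sides of the step come out with a reaction energy in electronic energy between the separate, relaxed molecules of the two sides at B3LYP/def2-SVP//B3LYP-D3(BJ)/def2-SVP in the gas phase that comes to -36.0 kcal/mol.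

The last level brings another functional and another basis set, again on the optimised structures. Here the ring faces a 13.3 kcal/mol barrier in electronic energy above the reactant at its lowest located minimum at ωB97M-V/def2-TZVP//B3LYP-D3(BJ)/def2-SVP in the gas phase. Going from B3LYP-D3(BJ)/def2-SVP to ωB97M-V/def2-TZVP//B3LYP-D3(BJ)/def2-SVP, in electronic energy in the gas phase, raises the barrier, counted from the reactant at its lowest located minimum, by 3.4 kcal/mol. From the ring to the diene and dinitrogen, the step then has a reaction energy in electronic energy between the separate, relaxed molecules of the two sides at ωB97M-V/def2-TZVP//B3LYP-D3(BJ)/def2-SVP in the gas phase that comes to -36.2 kcal/mol.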